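The bonds to be made and broken are named by the atom labels in this reaction: `C/[CH:7]=[CH:8]/[CH:2]=[CH:3]\[C:9](c1ccncc1)=[C:5]=O>>C[C@H:7]1[CH:8]=[CH:2][CH:3]=[C:9](c2ccncc2)[C:5]1=O`. The step drawn here, read from left to right, is a six-electron ring closure of a dienylketene to a cyclohexa-2,4-dienone.

Walk along the chain of the reactant from its methyl end. The methyl group sits on C7, and C7 carries one hydrogen. C7 and C8 share a double bond, drawn trans. C8 is joined by a single bond to C2. C2 and C3 share another double bond, drawn cis, with C8 and C9 on the same side of it. C8, C2 and C3 each carry one hydrogen. C3 is joined by a single bond to C9. C9 has no hydrogen: it bears a pyridine ring, attached through the ring carbon opposite the ring nitrogen, and it is doubly bonded to C5. C5 holds the oxygen by a double bond, and this completes the ketene unit at the far end of the chain.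

One bond has to be made: C5-C7 forms, and it closes the chain into a ring. No bond breaks outright, and the other five changes are changes of bond order. C5-C9 drops to a single bond. C9-C3 rises to a double bond. C3-C2 drops to a single bond. C2-C8 rises to a double bond. C8-C7 drops to a single bond.

The product has a new six-membered ring made up entirely of carbon atoms. C5 is now a ketone carbon in that ring, bonded to C7 and C9. C7 is now a stereocentre bearing the methyl group and one hydrogen, drawn as a single configuration.

Counted from the reactant at its lowest located minimum: electronic energies, gas phase, geometries from B3LYP-D3(BJ)/def2-SVP throughout. At B3LYP-D3(BJ)/def2-SVP this step's barrier is 8.7 kcal/mol, at B3LYP-D3(BJ)/def2-TZVP 10.7 kcal/mol: a move by +2.0 kcal/mol. The 83 steps of its class computed alike show +1.3 kcal/mol in the median for that change, eight of ten between +0.9 kcal/mol and +1.8 kcal/mol: this step lies over the upper end of that span. A next step of this class computed alike: its barrier at B3LYP-D3(BJ)/def2-SVP plus the class's median, give or take 0.5 kcal/mol, is what to expect at B3LYP-D3(BJ)/def2-TZVP: it held in eight of ten or more of these steps. For this step the sum is 10.0 kcal/mol and the barrier at B3LYP-D3(BJ)/def2-TZVP 10.7 kcal/mol: 0.7 kcal/mol apart, outside the allowance; with nothing added the two barriers lie 2.0 kcal/mol apart; this step is itself among the 83 steps counted.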